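`FC(F)(F)/[C:6]([CH3:8])=[CH:4]/[CH:3]=[CH:7]\[CH:2]=[CH:9]\F`

Look at the two ends of the chain. C8 is a methyl carbon on C6, and C6 also carries the trifluoromethyl group. At the far end, C9 carries a fluorine and is joined to C2. Here is the reaction as drawn: `FC(F)(F)/[C:6]([CH3:8])=[CH:4]/[CH:3]=[CH:7]\[CH:2]=[CH:9]\F>>FC(F)(F)[C:6](=[CH2:8])/[CH:4]=[CH:3]\[CH:7]=[CH:2]/[CH2:9]F`.

What moves? H8 leaves C8 and lands on C9, so H8-C9 forms and H8-C8 breaks. Each of C8-C6, C4-C3 and C7-C2 rises to a double bond; each of C6-C4, C3-C7 and C2-C9 drops to a single bond. The step drawn here, read from left to right, is a [1,7]-sigmatropic hydrogen shift.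

What would you expect from the structures alone? The forecaster pictured the hydrogen crossing along a helical coil of the chain. The forecaster reasoned that the chain could reach that coil without a costly isomerization. It should still have to pay for bending the end carbons toward each other. The forecaster expected the fluorine on C9 to favour the arriving hydrogen and to lower the barrier a little. The forecaster expected a mildly uphill step. Losing substitution at the alkene should cost some energy, and moving fluorine off its vinyl carbon should be neutral or slightly unfavourable.

Now the climb itself. Energies are given in electronic energy at ωB97M-V/def2-TZVP//B3LYP-D3(BJ)/def2-SVP in the gas phase, unless something else is named, and a barrier is counted from the reactant at its lowest located minimum. The calculation gives a 32.4 kcal/mol barrier in electronic energy above the reactant at its lowest located minimum at ωB97M-V/def2-TZVP//B3LYP-D3(BJ)/def2-SVP in the gas phase. The blind forecast of 26.0 kcal/mol for the barrier in electronic energy above the reactant at its lowest located minimum at ωB97M-V/def2-TZVP//B3LYP-D3(BJ)/def2-SVP in the gas phase came out 6.4 kcal/mol too low.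

Is that the only number you can call the barrier? Zero-point energy is the vibrational energy that a molecule keeps even at the bottom of its well. With that term included, the calculation arrives at a 30.0 kcal/mol barrier in electronic energy with zero-point energy above the reactant at its lowest located minimum at ωB97M-V/def2-TZVP//B3LYP-D3(BJ)/def2-SVP in the gas phase. Enthalpy brings a 29.0 kcal/mol barrier in enthalpy above the reactant at its lowest located minimum at ωB97M-V/def2-TZVP//B3LYP-D3(BJ)/def2-SVP in the gas phase. Free energy brings a 31.8 kcal/mol barrier in free energy (harmonic, 1 atm) above the reactant at its lowest located minimum at ωB97M-V/def2-TZVP//B3LYP-D3(BJ)/def2-SVP in the gas phase. Treat the low modes differently and you read a 31.4 kcal/mol barrier in free energy (low modes after Grimme, 1 atm) above the reactant at its lowest located minimum at ωB97M-V/def2-TZVP//B3LYP-D3(BJ)/def2-SVP in the gas phase. The other standard state gives a 31.8 kcal/mol barrier in free energy (harmonic, 1 M) above the reactant at its lowest located minimum at ωB97M-V/def2-TZVP//B3LYP-D3(BJ)/def2-SVP in the gas phase and a 31.4 kcal/mol barrier in free energy (low modes after Grimme, 1 M) above the reactant at its lowest located minimum at ωB97M-V/def2-TZVP//B3LYP-D3(BJ)/def2-SVP in the gas phase.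

Now keep the geometries and change the method. The barrier in electronic energy above the reactant at its lowest located minimum in the gas phase, always with the saddle point and the minima on both sides as optimised at B3LYP-D3(BJ)/def2-SVP, comes to 26.4 kcal/mol at B3LYP-D3(BJ)/def2-SVP, 30.7 kcal/mol at M06-2X/6-31G(d), 26.8 kcal/mol at PBE0-D3(BJ)/def2-TZVP, 29.3 kcal/mol at ωB97X-D/6-311+G(d,p) and 32.4 kcal/mol at ωB97M-V/def2-TZVP. How far does each method move the number? Set against B3LYP-D3(BJ)/def2-SVP, M06-2X/6-31G(d)//B3LYP-D3(BJ)/def2-SVP raises the barrier, counted from the reactant at its lowest located minimum, by 4.3 kcal/mol, both in electronic energy in the gas phase. Next, set against B3LYP-D3(BJ)/def2-SVP, PBE0-D3(BJ)/def2-TZVP//B3LYP-D3(BJ)/def2-SVP moves the barrier, counted from the reactant at its lowest located minimum, by 0.4 kcal/mol, which counts as about the same, both in electronic energy in the gas phase. Then, set against B3LYP-D3(BJ)/def2-SVP, ωB97X-D/6-311+G(d,p)//B3LYP-D3(BJ)/def2-SVP raises the barrier, counted from the reactant at its lowest located minimum, by 2.9 kcal/mol, both in electronic energy in the gas phase.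

What does a surrounding continuum change? Going from the gas phase to a conductor-like polarizable continuum model of acetonitrile at B3LYP-D3(BJ)/def2-SVP, in electronic energy, moves the barrier, counted from the reactant at its lowest located minimum, by 0.7 kcal/mol, which counts as about the same, and going from the gas phase to the SMD (solvation model based on density) continuum model of acetonitrile at B3LYP-D3(BJ)/def2-SVP, in electronic energy, moves the barrier, counted from the reactant at its lowest located minimum, by 0.3 kcal/mol, which counts as about the same. The other solvent comes next: going from the gas phase to a conductor-like polarizable continuum model of toluene at B3LYP-D3(BJ)/def2-SVP, in electronic energy, moves the barrier, counted from the reactant at its lowest located minimum, by 0.4 kcal/mol, which counts as about the same, and going from the gas phase to the SMD (solvation model based on density) continuum model of toluene at B3LYP-D3(BJ)/def2-SVP, in electronic energy, moves the barrier, counted from the reactant at its lowest located minimum, by 0.1 kcal/mol, which counts as about the same.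

Where does the step lead? The path ends at a 4.0 kcal/mol reaction energy in electronic energy between the minima at the two ends of the path at ωB97M-V/def2-TZVP//B3LYP-D3(BJ)/def2-SVP in the gas phase. The calculation also reports a 5.7 kcal/mol reaction energy in electronic energy between the minima at the two ends of the path at B3LYP-D3(BJ)/def2-SVP in the gas phase. The separate molecules come to a 10.0 kcal/mol reaction energy in electronic energy between the separate, relaxed molecules of the two sides at ωB97M-V/def2-TZVP//B3LYP-D3(BJ)/def2-SVP in the gas phase. The blind forecast of 3.0 kcal/mol for the reaction energy in electronic energy between the separate, relaxed molecules of the two sides at ωB97M-V/def2-TZVP//B3LYP-D3(BJ)/def2-SVP in the gas phase came out 7.0 kcal/mol too low.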